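Here is the step as drawn, and the place to look is what sits at the two ends of the chain: `CCC(=O)/[CH:8]=[CH:5]/[CH:7]=[CH:2]\[CH:3]=[C:4]=[O:1]>>CCC(=O)[C@@H:8]1[CH:5]=[CH:7][CH:2]=[CH:3][C:4]1=[O:1]`. The step drawn here, read from left to right, is a six-electron ring closure of a dienylketene to a cyclohexa-2,4-dienone.

What stands at those two ends? On one side, C8 carries a propanoyl group: a carbonyl carbon with its oxygen and an ethyl tail, bonded straight to C8, and C8 also has one hydrogen. On the other side you find the ketene: C4 has double bonds to C3 and to O1, and it carries no hydrogen. Between the two ends runs the chain of C8, C5, C7, C2 and C3, with one hydrogen on each of these five atoms. Its other double bonds lie between C8 and C5 and between C7 and C2. How are they drawn? The one between C8 and C5 is trans, with the propanoyl group and C7 on opposite sides. The one between C7 and C2 is cis, with C5 and C3 on the same side.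

Now, which bonds change? Take them along the chain. C4-C8 forms, and it is the one new bond of the step. C5-C8 drops to a single bond. C7-C5 rises to a double bond. C2-C7 drops to a single bond. C3-C2 rises to a double bond. C4-C3 drops to a single bond. C4-O1 is drawn as a double bond on both sides of the arrow, and the propanoyl group is drawn alike on both sides too.

What is new in the product? A six-membered carbon ring of C4, C3, C2, C7, C5 and C8, closed by C4-C8. C8 now bears its hydrogen, the propanoyl group, C5 and C4, and it is a stereocentre as drawn. C4 is now a ring carbonyl carbon, bearing O1 and bonded to C3 and C8.

In this class one molecule passes through the saddle point; level, geometries and harmonic frequencies: B3LYP-D3(BJ)/def2-SVP; an ideal gas, 298.15 K, 1 atm; barriers count from the reactant at its lowest located minimum. The Gibbs free energy of activation is the electronic barrier plus the changes in zero-point energy and thermal enthalpy, plus the entropy term, which is minus the temperature times the change in entropy. In electronic energy 10.8 kcal/mol, in free energy 12.2 kcal/mol: this reaction's correction comes to +1.4 kcal/mol. The entropy term alone comes to +2.4 kcal/mol: a single molecule keeps its translation and nearly all its rotation on the way to the saddle point. In the 66 reactions counted for this class the median correction is +1.3 kcal/mol, four in five from +0.7 kcal/mol to +2.1 kcal/mol; here it lies inside that range. What to try on a further reaction of the class: add 1.3 kcal/mol, allow a margin of 0.8 kcal/mol; at least four cases in five stayed inside that. This reaction's own sum, 12.1 kcal/mol, misses the computed 12.2 kcal/mol by 0.1 kcal/mol: inside the margin.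

How often such an estimate holds was counted on some computed cases of the class; for further cases it may hold less often.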